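`C(NC)(=O)Nc1nc[c:5]([C@H:6]2[CH2:2][CH2:4][CH2:3][C@@H:7]([CH2:8]2)[OH:1])c(Oc2cc(cnc2)C)c1`

The molecule holds a central pyridine ring joined to a methyl-bearing pyridine ring through an ether oxygen and to a cyclohexane ring through the direct bond C5-C6. A methylurea group sits on the central ring beside its ring nitrogen, and the ether oxygen sits on the carbon beside C5. The structure is `C(NC)(=O)Nc1nc[c:5]([C@H:6]2[CH2:2][CH2:4][CH2:3][C@@H:7]([CH2:8]2)[OH:1])c(Oc2cc(cnc2)C)c1`. OrbMol v2 (a neural network potential) supplied both energies and geometries. The moving part is the saturated ring C6-C2-C4-C3-C7-C8. The motion is a cyclohexane ring passing out of its chair. C6 carries the central pyridine through C5, C7 carries the hydroxyl group through O1, and C8 links these ring atoms. C2, C4 and C3 carry hydrogen alone. Which way do C5 and O1 point at the start? What form does the ring reach at the end of the motion? How deep is its pucker along the way? What does the passage cost in energy? In the chair, C5 on C6 is equatorial and O1 on C7 is axial. The path starts from this chair, which need not be the lower one. The two minima are a chair and a twist-boat. The ring's puckering amplitude reads 0.59 Å in the transition state, against 0.57 Å in the chair and 0.79 Å in the twist-boat. The potential imitates ωB97M-V with def2-TZVPD. The energies of this path come next. Gas-phase electronic energy is meant, measured from the starting form. The ring makes a climb of 10.8 kcal/mol to the saddle point. The barrier belongs to a single starting conformer. The twist-boat has a return barrier of 5.7 kcal/mol. Counted from the start, the final form is 5.1 kcal/mol higher. This is the first leg of a ring inversion; the way on to the other chair was not computed.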